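Let us put the step on the board: `C/[C:2]([N:5]=[N+:3]=[N-:6])=[N:7]\c1ccc(-c2cccc(Cl)c2)cc1>>C[c:2]1[n:5][n:3][n:6][n:7]1-c1ccc(-c2cccc(Cl)c2)cc1`. On the left, C2 carries a methyl group and is double-bonded to N7. C2 also holds the azide chain through N5, with N3 in the middle of that chain and N6 at its end. N7 carries a biaryl group, and the second ring of that group bears a chlorine. The product as drawn holds a five-membered ring. Its atoms are C2, N5, N3, N6 and N7. The step drawn here, read from left to right, is an azide-tetrazole ring closure. Reading across the arrow, N7-N6 forms, C2-N5 gains double-bond character, and N7-C2 and N5-N3 each drop to a single bond.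

We want to know how high the pass is and where it leads. We start with what a blind forecast made of these drawings. The forecaster reasoned that the closure should be facile because N6 and N7 would already be held close. It reasoned that the step should run clearly downhill because the product would gain an aromatic ring and lose the high-energy azide linkage.

Now we fix our convention: energies are given in electronic energy at ωB97M-V/def2-TZVP//B3LYP-D3(BJ)/def2-SVP in the gas phase, unless something else is named, and a barrier is counted from the minimum at the reactant end of the path. For the climb to the saddle point, the calculation gives a barrier of 14.9 kcal/mol in electronic energy above the minimum at the reactant end of the path at ωB97M-V/def2-TZVP//B3LYP-D3(BJ)/def2-SVP in the gas phase. The blind forecast of 17.0 kcal/mol for the barrier in electronic energy above the minimum at the reactant end of the path at ωB97M-V/def2-TZVP//B3LYP-D3(BJ)/def2-SVP in the gas phase lies 2.1 kcal/mol over the calculated value.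

Let us go through the kinds of energy on the board. With zero-point energy included, we write a barrier of 14.4 kcal/mol in electronic energy with zero-point energy above the minimum at the reactant end of the path at ωB97M-V/def2-TZVP//B3LYP-D3(BJ)/def2-SVP in the gas phase. The enthalpy comes next, with a barrier of 13.9 kcal/mol in enthalpy above the minimum at the reactant end of the path at ωB97M-V/def2-TZVP//B3LYP-D3(BJ)/def2-SVP in the gas phase. The free energy of activation is the gap in free energy between the saddle point and the minimum from which the climb starts. The harmonic treatment gives a barrier of 15.1 kcal/mol in free energy (harmonic, 1 atm) above the minimum at the reactant end of the path at ωB97M-V/def2-TZVP//B3LYP-D3(BJ)/def2-SVP in the gas phase. Moving the standard state leaves us with a barrier of 15.1 kcal/mol in free energy (harmonic, 1 M) above the minimum at the reactant end of the path at ωB97M-V/def2-TZVP//B3LYP-D3(BJ)/def2-SVP in the gas phase. Turning to the low modes, we write a barrier of 15.0 kcal/mol in free energy (low modes after Grimme, 1 atm) above the minimum at the reactant end of the path at ωB97M-V/def2-TZVP//B3LYP-D3(BJ)/def2-SVP in the gas phase. With both choices made, we arrive at a barrier of 15.0 kcal/mol in free energy (low modes after Grimme, 1 M) above the minimum at the reactant end of the path at ωB97M-V/def2-TZVP//B3LYP-D3(BJ)/def2-SVP in the gas phase.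

Now we keep the geometries and change the method. The barrier in electronic energy above the minimum at the reactant end of the path in the gas phase, always with the saddle point and the minima on both sides as optimised at B3LYP-D3(BJ)/def2-SVP, comes to 14.2 kcal/mol at B3LYP-D3(BJ)/def2-SVP, 15.6 kcal/mol at M06-2X/6-31G(d), 14.8 kcal/mol at PBE0-D3(BJ)/def2-TZVP and 14.9 kcal/mol at ωB97M-V/def2-TZVP. Taking the methods one at a time, in electronic energy in the gas phase, the change from B3LYP-D3(BJ)/def2-SVP to M06-2X/6-31G(d)//B3LYP-D3(BJ)/def2-SVP raises the barrier, counted from the minimum at the reactant end of the path, by 1.4 kcal/mol. In electronic energy in the gas phase, the change from B3LYP-D3(BJ)/def2-SVP to PBE0-D3(BJ)/def2-TZVP//B3LYP-D3(BJ)/def2-SVP moves the barrier, counted from the minimum at the reactant end of the path, by 0.6 kcal/mol, which counts as about the same.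

That leaves the far end of the path. The closure has a reaction energy of -11.6 kcal/mol in electronic energy between the minima at the two ends of the path at B3LYP-D3(BJ)/def2-SVP in the gas phase. The calculation also has a reaction energy of -17.9 kcal/mol in electronic energy between the minima at the two ends of the path at ωB97M-V/def2-TZVP//B3LYP-D3(BJ)/def2-SVP in the gas phase. The blind forecast of -19.0 kcal/mol for the reaction energy in electronic energy between the minima at the two ends of the path at ωB97M-V/def2-TZVP//B3LYP-D3(BJ)/def2-SVP in the gas phase lies 1.1 kcal/mol under the calculated value and counts as a hit.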